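Here is the step as drawn: `CC(=O)[C:9]1=[C:2](Cl)[C@H:3]2CC[C@@H:5]1[C:7]2=[O:1]>>CC(=O)[C:9]1=[CH:5]CC[CH:3]=[C:2]1Cl.[C-:7]#[O+:1]`. On the left, C9 carries an acetyl group and C2 carries a chlorine, and these two carbons share the ring double bond. C5 sits next to C9 and C3 sits next to C2. Each of those two is a bridgehead carbon with one hydrogen, and both are joined to the bridging ketone carbon C7, which carries O1. Leaving that bridge aside, C2, C3, C5 and C9 belong to a six-membered ring completed by two methylene carbons. On the right the six-membered ring remains and the bridge has gone. As drawn, from left to right, this step is a cheletropic loss of carbon monoxide from a cyclic ketone to a diene.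

Reading the drawing bond by bond, C3-C7 breaks and C5-C7 breaks. C3-C2 rises to a double bond, C9-C5 rises to a double bond, C7-O1 rises to a triple bond, and C2-C9 drops to a single bond.

What I want to know as a synthetic chemist is the price. How high is the barrier to this step, what does the reaction energy come to, and how much do those figures depend on the level used to read them? The saddle point and the minima on both sides were optimised at B3LYP-D3(BJ)/def2-SVP in the gas phase. Energies are given in electronic energy at B3LYP-D3(BJ)/def2-SVP in the gas phase, unless something else is named, and a barrier is counted from the reactant at its lowest located minimum. For these structures, the calculation gives a 35.9 kcal/mol barrier in electronic energy above the reactant at its lowest located minimum at B3LYP-D3(BJ)/def2-SVP in the gas phase. Alongside that barrier stands a reaction energy in electronic energy between the separate, relaxed molecules of the two sides at B3LYP-D3(BJ)/def2-SVP in the gas phase that comes to 14.7 kcal/mol.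

Now I keep those structures and take a single-point energy on each at M06-2X/6-311+G(d,p). That yields a 36.1 kcal/mol barrier in electronic energy above the reactant at its lowest located minimum at M06-2X/6-311+G(d,p)//B3LYP-D3(BJ)/def2-SVP in the gas phase. For the overall reaction, the single points give a reaction energy in electronic energy between the separate, relaxed molecules of the two sides at M06-2X/6-311+G(d,p)//B3LYP-D3(BJ)/def2-SVP in the gas phase that comes to 9.3 kcal/mol. In electronic energy in the gas phase, the change from B3LYP-D3(BJ)/def2-SVP to M06-2X/6-311+G(d,p)//B3LYP-D3(BJ)/def2-SVP moves the barrier, counted from the reactant at its lowest located minimum, by 0.2 kcal/mol, which counts as about the same.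

What about a further level on the very same structures? Single points at ωB97X-D/6-311+G(d,p) come out with a 41.2 kcal/mol barrier in electronic energy above the reactant at its lowest located minimum at ωB97X-D/6-311+G(d,p)//B3LYP-D3(BJ)/def2-SVP in the gas phase. The overall reaction there shows a reaction energy in electronic energy between the separate, relaxed molecules of the two sides at ωB97X-D/6-311+G(d,p)//B3LYP-D3(BJ)/def2-SVP in the gas phase that comes to 13.8 kcal/mol. In electronic energy in the gas phase, the change from B3LYP-D3(BJ)/def2-SVP to ωB97X-D/6-311+G(d,p)//B3LYP-D3(BJ)/def2-SVP raises the barrier, counted from the reactant at its lowest located minimum, by 5.4 kcal/mol.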